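`COc1cccc(-c2cccc[n:5]2)c1.[CH2:3]1[O:9][O:7]1`

The bonds that have to be made and broken run between N5, O9, O7 and C3 in this drawing: `COc1cccc(-c2cccc[n:5]2)c1.[CH2:3]1[O:9][O:7]1>>COc1cccc(-c2cccc[n+:5]2[O-:9])c1.[CH2:3]=[O:7]`. The step drawn here, read from left to right, is an oxidation of a pyridine at nitrogen to its N-oxide by a dioxirane.

On the left stands `COc1cccc(-c2cccc[n:5]2)c1`, a pyridine ring joined through the carbon next to its nitrogen to a benzene ring. That benzene ring carries a methoxy group meta to the link between the two rings. The ring nitrogen is N5: one of its two carbon neighbours bears the benzene ring, the other bears a hydrogen, and N5 has no oxygen on it. The partner is `[CH2:3]1[O:9][O:7]1`, a three-membered ring of one carbon and two oxygens. Its carbon, C3, carries two hydrogens and is bonded to both oxygens, O9 and O7, which are also bonded to each other.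

The new bond on the product side is N5-O9. Gone are O9-O7 and O9-C3: O9 leaves both of its partners and passes to N5, and the three-atom ring is opened. In `COc1cccc(-c2cccc[n+:5]2[O-:9])c1` that oxygen is bonded to N5 alone, with a formal plus charge on N5 and a formal minus charge on O9, and the molecule as a whole is neutral. The other product is `[CH2:3]=[O:7]`, formaldehyde, built from C3 and O7 with the two hydrogens on C3. O7-C3, a single bond on the left, rises to a double bond.

A reaction energy is the difference between the separate, relaxed molecules of the two sides; the geometries come from B3LYP-D3(BJ)/def2-SVP and stay the same at both levels; the comparison is of electronic energies in the gas phase. This step's reaction energy reads -32.3 kcal/mol at B3LYP-D3(BJ)/def2-SVP and -25.5 kcal/mol at ωB97M-V/def2-TZVP, a shift of +6.8 kcal/mol. Within the class, over 36 counted steps, the median shift is +6.8 kcal/mol, with eight of ten between +6.2 kcal/mol and +7.7 kcal/mol; this step is not among those counted; it lies inside that span. For a further step of this class, add 6.8 kcal/mol to its reaction energy at B3LYP-D3(BJ)/def2-SVP to estimate the one at ωB97M-V/def2-TZVP; 0.9 kcal/mol is the margin, as far as that span reaches from the median; it is the shift's spread that the margin measures: how near either level comes to the true value is another matter. On this step -32.3 kcal/mol plus 6.8 kcal/mol gives -25.5 kcal/mol, which is the value computed at ωB97M-V/def2-TZVP to the tenth; without the median shift the two values lie 6.8 kcal/mol apart.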